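At the reactant end of the path the two molecules still carry every bond as drawn: `C[N:9]=[C:3]=[N:7]c1ccc(F)cc1.[O:2]=[CH:1][OH:5]>>C/[N:9]=[C:3](/[NH:7]c1ccc(F)cc1)[O:2][CH:1]=[O:5]`. The step drawn here, read from left to right, is an addition of a carboxylic acid to a carbodiimide over a ring of six, giving the O-acylisourea.

Read the left side first. In `C[N:9]=[C:3]=[N:7]c1ccc(F)cc1` the central carbon C3 is double-bonded to two nitrogens: N9 carries a methyl group, and N7 carries a benzene ring with a fluorine para to its point of attachment. In `[O:2]=[CH:1][OH:5]` the carbon C1 carries one hydrogen, a double bond to O2 and a single bond to O5, and O5 holds H5. Now the right side. H5 has moved to N7 and O2 has joined C3, so the acid sits on the central carbon through the oxygen drawn as its carbonyl oxygen. N7-H5 forms, C3-O2 forms, and O5-H5 breaks: two new bonds and one lost. Around them the drawing shifts as well: O2-C1 drops to a single bond, C1-O5 rises to a double bond, and N7-C3 drops to a single bond. C1 stays joined to both oxygens on the two sides of the arrow. The methyl group on N9 and the fluorinated ring on N7 are there on both sides as well.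

The drawing leaves open how high the climb is and how these bonds are timed against one another. Two terms for what comes next. By bond order is meant the Wiberg bond order in the IAO basis. The setting, unless another is named: electronic energy, B3LYP-D3(BJ)/def2-SVP, the gas phase, with a barrier measured from the complex of the two partners.

Where on the way does the transition state lie? The transition state comes at 46% of the stretch of the path in which the bonds change. Look at H5 with its two neighbours N7 and O5, and at O2 with C3. Once 46% of the stretch of the path in which the bonds change lies behind, the electronic energy at B3LYP-D3(BJ)/def2-SVP in the gas phase has come to 15.4 kcal/mol above the complex of the two partners; N7-H5 measures 1.18 Å (bond order 0.54), C3-O2 measures 2.09 Å (0.24), O5-H5 measures 1.32 Å (0.33).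

How high is that climb? The calculation gives a 15.4 kcal/mol barrier at B3LYP-D3(BJ)/def2-SVP in the gas phase, in electronic energy, above the complex of the two partners. Beside that figure stands a 17.2 kcal/mol barrier at ωB97M-V/def2-TZVP//B3LYP-D3(BJ)/def2-SVP in the gas phase, in electronic energy, above the complex of the two partners.

How far along are O5-H5, N7-H5 and C3-O2 at the transition state? The three forming and breaking bonds have made 48% of their change in bond order at the transition state, on average: by that measure (under 40% early, over 60% late) it is central; where it lies on the way, in per cent of the stretch, is another measure. Bond by bond, at the transition state, N7-H5 is further along than C3-O2, and at the transition state, O5-H5 and N7-H5 are about equally far along.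

Do these three bonds change together or one after the other? Along the path N7-H5 changes before C3-O2, and along the path O5-H5 changes before C3-O2. Along the path O5-H5 and N7-H5 change together. The path has a single stage.

Now look again at O2 and C3, and at the former H5 on N7. Once 73% of the stretch of the path in which the bonds change lies behind, the electronic energy at B3LYP-D3(BJ)/def2-SVP in the gas phase has come to 9.8 kcal/mol above the complex of the two partners; N7-H5 measures 1.04 Å (bond order 0.74), C3-O2 measures 1.78 Å (0.55), O5-H5 measures 1.59 Å (0.14).

At 73% of that stretch the path is not yet at its end: the energy there lies 14.1 kcal/mol above the minimum at the product end of the path. For the step the calculation gives a reaction energy of -4.3 kcal/mol at B3LYP-D3(BJ)/def2-SVP in the gas phase, in electronic energy, between the minima at the two ends of the path.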